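How high is the barrier when these two molecules combine, and which number should I quote?

Let us start with the drawing, before any number: `C[C:8](C)=[C:6]=O.O=[C:7]=[CH:1]c1cccs1>>C[C:8]1(C)[C:6](=O)[C@H:1](c2cccs2)[C:7]1=O`. In the left molecule, C8 carries two methyl groups and is double-bonded to C6, and C6 holds its oxygen by a double bond. In the right molecule, C7 holds its oxygen in the same way and is double-bonded to C1. C1 carries one hydrogen and a thiophene ring, attached through the ring carbon next to sulfur. Across the arrow, C8-C7 forms and C6-C1 forms. C8-C6 drops to a single bond, and C1-C7 drops to a single bond. The product holds a four-membered ring. The step drawn here, read from left to right, is a [2+2] cycloaddition of two ketenes to a cyclobutane-1,3-dione.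

Three things are open. How high does the saddle point between the two molecules stand? How does that height change with the kind of energy? And from which starting point is it counted?

We need a convention for the count: barriers are counted from the separated molecules; unless something else is named they are given in electronic energy, in the gas phase, at ωB97M-V/def2-TZVP//B3LYP-D3(BJ)/def2-SVP. For this step the calculation gives a barrier of 9.5 kcal/mol above the separated molecules, in electronic energy at ωB97M-V/def2-TZVP//B3LYP-D3(BJ)/def2-SVP in the gas phase.

Now take the kinds of energy one at a time. Zero-point energy is the vibrational energy that a molecule retains even in its lowest vibrational state. That term brings us to a barrier of 11.1 kcal/mol above the separated molecules, in electronic energy with zero-point energy at ωB97M-V/def2-TZVP//B3LYP-D3(BJ)/def2-SVP in the gas phase. Enthalpy comes next, with a barrier of 10.5 kcal/mol above the separated molecules, in enthalpy at ωB97M-V/def2-TZVP//B3LYP-D3(BJ)/def2-SVP in the gas phase. Free energy then shows a barrier of 23.8 kcal/mol above the separated molecules, in free energy (harmonic, 1 atm) at ωB97M-V/def2-TZVP//B3LYP-D3(BJ)/def2-SVP in the gas phase. Treating the low modes after Grimme brings a barrier of 24.4 kcal/mol above the separated molecules, in free energy (low modes after Grimme, 1 atm) at ωB97M-V/def2-TZVP//B3LYP-D3(BJ)/def2-SVP in the gas phase. Now change the standard state. The harmonic treatment shows a barrier of 21.9 kcal/mol above the separated molecules, in free energy (harmonic, 1 M) at ωB97M-V/def2-TZVP//B3LYP-D3(BJ)/def2-SVP in the gas phase. The Grimme treatment shows a barrier of 22.5 kcal/mol above the separated molecules, in free energy (low modes after Grimme, 1 M) at ωB97M-V/def2-TZVP//B3LYP-D3(BJ)/def2-SVP in the gas phase.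

All of these count from the separated molecules. The other starting point is the complex that the two partners form. From there the calculation finds a barrier of 13.8 kcal/mol above the complex of the two partners, in electronic energy at ωB97M-V/def2-TZVP//B3LYP-D3(BJ)/def2-SVP in the gas phase. How far apart do the two zeros lie? Counted from the complex of the two partners the barrier in electronic energy at B3LYP-D3(BJ)/def2-SVP in the gas phase is 6.1 kcal/mol higher than counted from the separated molecules. One caution: in a basis of this size each partner borrows the other's basis functions once the two are close, which lowers the complex and the transition state by a few kcal/mol against the separated molecules (basis-set superposition).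

Where does the step lead? The step has a reaction energy of -25.9 kcal/mol between the minima at the two ends of the path, in electronic energy at ωB97M-V/def2-TZVP//B3LYP-D3(BJ)/def2-SVP in the gas phase. The same path shows a reaction energy of -22.7 kcal/mol between the minima at the two ends of the path, in electronic energy at B3LYP-D3(BJ)/def2-SVP in the gas phase.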